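We take what the drawing gives us: `c12c(n(CCN)cc2S(c2n3ccsc3nc2Cl)(=O)=O)ccc[n:8]1.[Cl:1][CH2:3]C(NC)=O>>c1c[n+:8](c2c(c1)n(cc2S(=O)(=O)c1n2ccsc2nc1Cl)CCN)[CH2:3]C(NC)=O.[Cl-:1]`. In the chloroacetamide, C3 is a methylene carbon that carries the chlorine Cl1 and the carbonyl carbon of the amide group, whose nitrogen bears a methyl group. In the substrate, N8 is a ring nitrogen of the six-membered ring, with two carbon neighbours and no hydrogen. One of those neighbours is a ring-fusion carbon shared with the five-membered ring. The next atom out, in the five-membered ring, carries the sulfonyl group, and the ring nitrogen of that same ring carries the aminoethyl chain. Two bonds are at stake: N8-C3 forms and C3-Cl1 breaks. Both partners are drawn neutral, and the product side shows a ring cation at N8 and a chloride anion.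

What happens here is a substitution of halide by a pyridine-type ring nitrogen.

What would one expect from these structures alone? The forecaster reasoned that two neutral partners giving a cation and an anion should need a strongly polarised transition state. It expected the amide carbonyl to lower the barrier by activating C3. The forecaster thought that the pyrrole-type ring nitrogen would make N8 a reasonable nucleophile. It expected the sulfonyl group to weaken N8 and to raise the barrier. The forecaster assumed that the partners would be well bound at the outset. It expected part of that binding to be lost at the transition state. The forecaster judged that the barrier would be the balance of these effects. It expected the carbon-chlorine bond to be well stretched at the saddle point. It expected N8-C3 to be clearly longer there than in the product.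

For a yardstick we take C3-Cl1 at 1.79 Å at the start of the path and N8-C3 at 1.48 Å at the end of the path. Now the transition state: how long are the two bonds there? The optimised structure has lengths of 1.97 Å for N8-C3 and 2.37 Å for C3-Cl1 at the saddle. Take the forming bond: the forecast of 2.00 Å for N8-C3 was 0.03 Å too long. The guess of 2.35 Å for C3-Cl1 was 0.02 Å too short.

GFN2-xTB yielded charges and Wiberg bond orders. The same picture carries N8-C3 with a bond order of 0.40 in the transition state, beside C3-Cl1 with a bond order of 0.45.

How high is the climb?

Structures and energies were produced by OrbMol v2 (a neural network potential).

Barriers count from the two partners' complex, in gas-phase free energy (298 K, 1 atm, Grimme's treatment of low modes), except where stated. The calculation gives a barrier of 41.4 kcal/mol. The blind forecast of 27.0 kcal/mol for the barrier turned out 14.4 kcal/mol too low. One initial conformer lies behind the barrier. The potential aims to copy ωB97M-V in def2-TZVPD.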